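`C/[CH:3]=[CH:2]/C.C[C:4](=[O:1])[O:5][OH:9]>>C[C@@H:3]1[C@@H:2](C)[O:9]1.C[C:4]([OH:1])=[O:5]`

`C/[CH:3]=[CH:2]/Br.C[C:4](=[O:1])[O:5][OH:9]>>C[C@H:3]1[C@H:2](Br)[O:9]1.C[C:4]([OH:1])=[O:5]`

The two reactions drawn here belong to one class: read from left to right, each is an epoxidation of an alkene by a peracid (the Prilezhaev reaction).

Both reactions share the same oxidant, peracetic acid, whose chain runs from the carbonyl carbon C4, double-bonded to O1, through O5 to O9, which carries H9. Both also share an alkene whose double bond joins C3 and C2, with a methyl group on C3. In each reaction C3-O9 and C2-O9 form, H9-O1 forms, and O9-H9 and O9-O5 break. C3-C2 drops to a single bond, C4-O1 drops to a single bond, and O5-C4 rises to a double bond. The one group that is changed sits on C2, an atom that gains a bond: the methyl member has a methyl group there, the bromo member a bromine atom. The products are an epoxide, bearing that group on C2 and the methyl group on C3, and acetic acid, which holds the former H9 on O1.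

Each structure is the one optimised in the gas phase, and the solvent model is laid on it by a single point; no lower barrier is named where the two lie within 1.0 kcal/mol; the numbers compared are electronic energies at B3LYP-D3(BJ)/def2-SVP; either member's barrier starts from the separated molecules.

In the gas phase, the methyl member has a barrier of 10.5 kcal/mol and the bromo member one of 14.8 kcal/mol, a gap of 4.3 kcal/mol with the methyl member as the lower.

For the methyl member the barrier in a conductor-like polarizable continuum model of toluene is 9.4 kcal/mol, for the bromo member it is 14.1 kcal/mol: the methyl member has the lower one, by 4.7 kcal/mol.

Going from the gas phase to the conductor-like model of toluene, the barrier of the methyl member moves by -1.1 kcal/mol, that of the bromo member by -0.7 kcal/mol; with its sign, as the bromo member's barrier less the methyl member's, the gap reads +4.3 kcal/mol and then +4.7 kcal/mol: a move of 0.4 kcal/mol.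

Taking the counted pairs of the class together, 549 pairs of 402 reactions, 0.8 kcal/mol is the median size of a barrier's move and 0.3 kcal/mol that of a gap's; eight of ten gaps move by 0.7 kcal/mol or less; among the 388 pairs with a called gap in the gas phase the order is the same in the conductor-like model of toluene for 357, the other way round for none and too close to call for 31; this pair is among those counted.

If a further pair of this class is in question, take the gap in the gas phase as the estimate of the gap in the conductor-like model of toluene, usually to within 0.7 kcal/mol; a barrier by itself moves by 0.8 kcal/mol in the median, at least twice as far as a gap (0.3 kcal/mol); how true the continuum model is lies outside these numbers.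

For this pair the gap's move is 0.4 kcal/mol: within the 0.7 kcal/mol of eight in ten; the methyl member has the lower barrier in the gas phase and in the conductor-like model of toluene alike: the order holds.

How often such an estimate holds was counted on some computed cases of the class; for further cases it may hold less often.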